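`[CH3:7][n:2]1nc([cH:4][c:9]1-[c:1]1[c:6]([O:8]c2cc(c(cc2Cl)S(=O)(=O)Nc2ncsc2)F)ccc([cH:3]1)F)OC`

The part that moves is the bond C1-C9, which joins the six-membered ring to the five-membered pyrazole ring of this molecule: `[CH3:7][n:2]1nc([cH:4][c:9]1-[c:1]1[c:6]([O:8]c2cc(c(cc2Cl)S(=O)(=O)Nc2ncsc2)F)ccc([cH:3]1)F)OC`. The step is a rotation around the bond linking two aromatic rings, through the plane. The six-membered ring also carries a fluorine and, through O8, an aryloxy arm, and a methoxy group sits on the pyrazole carbon beside C4. Start and end share one drawing, with every bond kept. Of the four atoms beside the axis, C6 bears an ether oxygen, C3 bears a hydrogen, N2 bears a methyl group and C4 bears a hydrogen. In the flat form C6 lines up with C4, and C3 with N2.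

The forecaster saw a contest at the moving bond, with conjugation pulling toward flatness and contacts at its ends pushing against it. It judged this flat form the better arrangement, as it paired each larger group with a small partner. O8 beside H4 looked tolerable and perhaps mildly attractive, while H3 against the methyl group on N2 looked like the main clash. The wide exterior angles of the five-membered ring seemed to splay these neighbours apart, and the forecaster allowed for bond angles opening, the methyl group rotating and the aryloxy arm swinging clear, leaving only moderate strain. For the start it pictured a strong twist that stopped short of perpendicular, held back by conjugation and a weak contact between the electron-poor ring and the pyrazole. It took the barrier to be the price of reaching the flat form, partly repaid by regained conjugation.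

The neural network potential OrbMol v2 provided both geometries and energies. The angle between the two ring planes is about 60° in the starting form, 4° at the top of the barrier and about 45° in the final form. The potential approximates ωB97M-V with def2-TZVPD. The torsion angle C6-C1-C9-N2 measures 176° at the top of the barrier. Gas-phase electronic energy is meant, measured from the starting form. The passage climbs to a saddle point 7.2 kcal/mol above the start. One initial conformer stands behind the barrier. The end lies 1.7 kcal/mol above the start, leaving a barrier of 5.5 kcal/mol for the way back. Where C6 passes C4, O8···H4 closes to 2.29 Å at the top of the barrier, and where C3 passes N2, H3···H7 closes to 2.04 Å at the top of the barrier. The angle C6-C1-C9 reads 122° at the top of the barrier, against 122° in the starting form and 121° in the final form, and C1-C9 measures 1.48 Å at the top of the barrier, against 1.47 Å in the starting form and 1.47 Å in the final form.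

The verdicts follow from these figures. The forecast of 5.0 kcal/mol for the barrier proved 2.2 kcal/mol too low. The forecast of 55° for the twist at the start was about 5° too narrow. The passage with C6 facing N2 was not computed.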